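In `N[CH:6]([CH:1]=[CH2:4])[CH2:8][NH2:2]>>[NH:2]=[CH2:8].N/[CH:6]=[CH:1]\[CH3:4]`, C4-H2 forms. H2-N2 breaks, and C6-C8 breaks as well. What changes in this step is this: a carbon-hydrogen bond forms, a carbon-carbon bond breaks, a hydrogen-nitrogen bond breaks, a carbon-carbon single bond becomes a double bond, a carbon-nitrogen single bond becomes a double bond and a carbon-carbon double bond becomes a single bond; the class of this step holds steps that start from one molecule, taken from two public data sets and computed anew, that share one pattern of such changes with it. In the steps of one class the same bonds change and the same ones share an atom; the members have at most 10 non-hydrogen atoms. The reactant `[CH2:4]=[CH:1][CH:6](N)[CH2:8][NH2:2]` is one open chain of four carbon atoms that carries two amino groups. C4 is its methylene end, with two hydrogens, and a double bond joins it to C1, which bears one hydrogen. C1 is bonded to C6, a carbon with one hydrogen and one amino group. A single bond joins C6 to C8, a methylene carbon, and C8 bears N2, the nitrogen of the other amino group. N2 carries two hydrogens, and H2 is one of them. At the saddle point the reacting atoms form a ring of six atoms, with H2 between N2 and C4. The step starts from one molecule and ends in two. One product is methanimine, `[CH2:8]=[NH:2]`, built from C8 and N2: here C8-N2 rises to a double bond, and N2 now bears one hydrogen. The other is the enamine `[CH3:4]/[CH:1]=[CH:6]\N`, built from C6, C1 and C4: C6-C1 rises to a double bond, C4-C1 drops to a single bond, and C4, now bearing the former H2, is a methyl carbon. As drawn, this methyl carbon and the amino group on C6 stand cis across the new double bond. One level throughout, B3LYP-D3(BJ)/def2-SVP, geometries and harmonic frequencies included; 298.15 K, an ideal gas at 1 atm; in this class one molecule passes through the saddle point; each barrier is taken from the minimum at the reactant end of the path. A Gibbs free energy of activation adds to the electronic barrier the changes in zero-point energy, thermal enthalpy and, times minus the temperature, entropy. For this step the calculation gives 42.9 kcal/mol in electronic energy and 38.7 kcal/mol in free energy: its correction is -4.2 kcal/mol. 44 steps of the class are counted: their median correction is -4.2 kcal/mol, and four of five run from -5.0 kcal/mol to -2.7 kcal/mol; this step's correction lies inside that range. On a further step of the class take 4.2 kcal/mol off the electronic barrier and keep a margin of 1.5 kcal/mol: that held in at least four of five counted steps. Applied here the rule yields 38.7 kcal/mol, the calculation 38.7 kcal/mol; that leaves 0.0 kcal/mol, which is inside the margin. B3LYP-D3(BJ)/def2-SVP puts this step's electronic barrier too low: on the same geometries ωB97M-V/def2-TZVP gives 53.1 kcal/mol.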